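How does `[C-]#[N+]c1ccccc1OC` become `COc1ccccc1C#N`, and how hard is that step?

Let us begin with the two drawings, since they already tell us a good deal. In `COc1cccc[c:4]1[N+:5]#[C-:2]` the ring carbon C4 carries N5, and N5 is triply bonded to C2, the end carbon of the isocyano group. N5 bears a formal plus charge and C2 a formal minus charge. On the ring carbon next door to C4 sits a methoxy group. In `COc1cccc[c:4]1[C:2]#[N:5]` the same ring carbon C4 carries C2, C2 is triply bonded to N5, and the formal charges are gone: the group is now a cyano group. The methoxy group stays where it was.

Lay the drawings side by side and the change comes down to two bonds at C4: C4-C2 forms and C4-N5 breaks. A triple bond between the two atoms of the group is drawn on both sides, and both drawings hold the same atoms. So this is one molecule rearranging, with the two atoms of the group trading places on the ring.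

That leaves three things open. In how many stages does the path run? Where on it does the transition state lie? And how high is the barrier?

We need two conventions for the walk along the path. Energies are given in electronic energy at B3LYP-D3(BJ)/def2-SVP in the gas phase, unless something else is named, and a barrier is counted from the minimum at the reactant end of the path. Also, charges are IAO charges and bond orders are Wiberg bond orders in the IAO basis.

Walking from the reactant end, the atoms to watch are C2 and N5 around C4, and in the calculation at 2% of the stretch of the path in which the bonds change the electronic energy at B3LYP-D3(BJ)/def2-SVP in the gas phase is 19.6 kcal/mol above the minimum at the reactant end of the path, with C4-C2 at 2.29 Å (bond order 0.05), C4-N5 at 1.43 Å (0.96).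

Stay with those two bonds at C4 and ask where each one reaches the midpoint of its change. C4-C2 reaches half of its change at 53% of the stretch of the path in which the bonds change, and C4-N5 reaches half of its change at 58% of that stretch.

Now we can take your path as a whole. As for the question of stages, the path runs in one stage. The saddle point comes next: the transition state lies at 66% of the stretch of the path in which the bonds change, and judged by how far the bond changes have come, the transition state is late.

Now to how hard the step is. The climb to that saddle point comes out as a barrier of 41.4 kcal/mol in electronic energy above the minimum at the reactant end of the path at B3LYP-D3(BJ)/def2-SVP in the gas phase. Beside it stands a barrier of 36.6 kcal/mol in electronic energy above the minimum at the reactant end of the path at ωB97M-V/def2-TZVP//B3LYP-D3(BJ)/def2-SVP in the gas phase.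

Past the saddle point, look once more at C4 and its two partners on the way to the product end: at 76% of the stretch of the path in which the bonds change the electronic energy at B3LYP-D3(BJ)/def2-SVP in the gas phase is 39.3 kcal/mol above the minimum at the reactant end of the path, with C4-C2 at 1.57 Å (bond order 0.83), C4-N5 at 1.96 Å (0.26).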